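I look at the groups around the reacting atoms in `Clc1ccccc1[C:6]#[N+:1][O-:5].C/[CH:4]=[CH:2]/C=O>>C[C@@H:4]1[C:6](c2ccccc2Cl)=[N:1][O:5][C@H:2]1C=O`. On the left, C6 carries a benzene ring with a chlorine on the ring carbon next to the point of attachment. C6 is joined to N1, and N1 is joined to O5. N1 has a positive formal charge and O5 a negative one. In the other molecule, C4 and C2 are the two ends of a carbon-carbon double bond. C4 carries a methyl group. C2 carries the aldehyde group. Partner A is `[O-:5][N+:1]#[C:6]c1ccccc1Cl`, which bears N1, O5 and C6, and partner B is `C/[CH:4]=[CH:2]/C=O`, which bears C2 and C4.

The step drawn here, read from left to right, is a 1,3-dipolar cycloaddition of a nitrile oxide to an alkene.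

What has to happen? Two bonds form: C6-C4 and O5-C2. C4-C2 drops to a single bond. C6-N1 is drawn triple on the left and double on the right. The product ring has five atoms: C4, C6, N1, O5 and C2.

Which new bond gets going sooner? The forecaster mistook C6 for the more nucleophilic end of its molecule, which in a nitrile oxide is the oxygen. It judged C4 to be the electrophilic end of the double bond. From its mistake about the nitrile oxide, it argued that O5 was the less nucleophilic end. It also argued that C2 was made electron-rich, which is true only relative to C4, as the aldehyde group withdraws electrons from the double bond. On the forecaster's reasoning, C6-C4 should then be the stronger contact and further along at the transition state. O5-C2 should be the longer of the two distances there. For the height of the climb, the forecaster thought the aldehyde group would help the addition. It thought the chlorophenyl ring would hinder it slightly.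

I go to the transition state now. The optimised structure has lengths of 2.08 Å for C6-C4 and 2.35 Å for O5-C2 at the transition state. The forecast of 2.22 Å for C6-C4 was 0.14 Å too long, which counts as a hit. As for the oxygen end, the forecast of 2.42 Å for O5-C2 was 0.07 Å too long, which counts as a hit.

Distances alone are not enough for me. I want a second measure. By bond order is meant the Wiberg bond order in the IAO basis, by charge the IAO charge, at B3LYP-D3(BJ)/def2-SVP. At the saddle point I find a C6-C4 bond order of 0.37 at the transition state and an O5-C2 bond order of 0.21. The bonds of the old framework stand at a C6-N1 bond order of 2.03, a C4-C2 bond order of 1.50 and an O5-N1 bond order of 1.42.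

How far has each new bond come? C6-C4 has covered 37% of the way to its product bond order. O5-C2 has covered 22% of the way to its product bond order. The blind forecast that C6-C4 would be further along than O5-C2 at the transition state holds: C6-C4 is further along than O5-C2 at the transition state. Following the whole path, along the path C6-C4 changes before O5-C2. Along the path the bonds change in one stage.

Where does that put the saddle point? The two forming bonds have made 30% of their change in bond order on average at the transition state, and this is an early transition state.

Now I need energies. The level is ωB97M-V/def2-TZVP//B3LYP-D3(BJ)/def2-SVP in the gas phase, the energies are given in electronic energy and a barrier is counted from the separated molecules, unless something else is named. The calculation arrives at a barrier of 12.5 kcal/mol above the separated molecules, in electronic energy at ωB97M-V/def2-TZVP//B3LYP-D3(BJ)/def2-SVP in the gas phase. The blind forecast of 10.5 kcal/mol for the barrier in electronic energy above the separated molecules at ωB97M-V/def2-TZVP//B3LYP-D3(BJ)/def2-SVP in the gas phase was 2.0 kcal/mol too low, which counts as a hit.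

What does it cost to bend each partner into shape? The electronic distortion energy of partner A at B3LYP-D3(BJ)/def2-SVP in the gas phase, 21.4 kcal/mol, is larger than that of partner B, 7.5 kcal/mol. The 21.4 kcal/mol of electronic energy to distort partner A, the 7.5 kcal/mol of electronic energy to distort partner B and the electronic interaction energy of -21.3 kcal/mol between them add up to the barrier of 7.6 kcal/mol in electronic energy above the separated molecules at B3LYP-D3(BJ)/def2-SVP in the gas phase.

One question remains: where does the step end? The product lies at a reaction energy of -43.0 kcal/mol between the separate, relaxed molecules of the two sides, in electronic energy at ωB97M-V/def2-TZVP//B3LYP-D3(BJ)/def2-SVP in the gas phase.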